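What changes, atom by atom, between the two sides of `COC[CH2:3][C:8]Cl>>COC/[CH:3]=[CH:8]\Cl`? H3-C8 has to be made and H3-C3 has to be broken. The step drawn here, read from left to right, is a 1,2-shift of hydrogen in a singlet carbene. On the left stands the carbene `COC[CH2:3][C:8]Cl`: C8 carries a chlorine atom and is bonded to C3, and these are its only two substituents. C3 is a methylene carbon holding H3 and a second hydrogen, and its remaining bond goes to a further methylene carbon, which bears the methoxy group through oxygen. On the right stands the alkene `COC/[CH:3]=[CH:8]\Cl`, with an ether group and a chlorine atom in one molecule. H3 passes from C3 to C8, and C3-C8 rises to a double bond. C8 now bears the former H3 and the chlorine atom, C3 bears one hydrogen and the methoxymethyl group, and the drawing sets chlorine and methoxymethyl cis across the double bond.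

One set of geometries, optimised at B3LYP-D3(BJ)/def2-SVP, serves both levels; reaction energies are differences between the reactant and the product, each at its lowest located minimum; the comparison is of electronic energies in the gas phase. The reaction energy of this step is -60.4 kcal/mol at M06-2X/def2-TZVP, -58.0 kcal/mol at ωB97M-V/def2-TZVP, a shift of +2.4 kcal/mol. Within the class, over 117 counted steps, the shift has its median at +2.5 kcal/mol; +1.8 kcal/mol to +3.1 kcal/mol holds eight of ten; among those counted, this step lies inside that span. For a further step in this class, add 2.5 kcal/mol to the value at M06-2X/def2-TZVP, and the result estimates its reaction energy at ωB97M-V/def2-TZVP, allowing 0.7 kcal/mol (how far the span above reaches from its median); such a margin covers the move from one level to the other and says nothing of the error left at the second. Worked on this step, -60.4 kcal/mol plus 2.5 kcal/mol makes -57.9 kcal/mol, against -58.0 kcal/mol at ωB97M-V/def2-TZVP, a gap of 0.1 kcal/mol, inside the margin.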